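`C[C:7]#[N+:9][N-:6]/[C:8](C)=[N:5]/c1ccc([N+](=O)[O-])cc1`

A: C7 carries a methyl group, C8 carries another, and N5 carries a nitrophenyl ring with its nitro group para to N5. The step as drawn is `C[C:7]#[N+:9][N-:6]/[C:8](C)=[N:5]/c1ccc([N+](=O)[O-])cc1>>C[c:7]1[n:9][n:6][c:8](C)[n:5]1-c1ccc([N+](=O)[O-])cc1`.

B: Keep to the drawing for now. Read the chain for me.

A: C7 is triple-bonded to N9, N9 is bonded to N6, N6 to C8, and C8 is double-bonded to N5. N9 bears a formal positive charge and N6 a formal negative charge. N6 and N9 carry no group in either structure.

B: Now the product side.

A: The same five atoms stand in a ring, three nitrogens and two carbons. The methyl groups stay on C7 and C8, and the nitrophenyl ring stays on N5. In the reactant, C7 has two neighbours, the methyl carbon and N9; in the product, it has N5 as well.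

B: Name the bonds that change.

A: One bond forms, C7-N5, and no bond breaks as drawn. C7-N9 is drawn triple in the reactant, C8-N5 is drawn double, and N6-C8 is drawn single; all three are ring bonds in the product.

B: Name the step.

A: The step drawn here, read from left to right, is a ring closure of an N-imidoyl nitrile imine to a 4H-1,2,4-triazole.

B: Set the terms for the numbers.

A: Energies are given in electronic energy at B3LYP-D3(BJ)/def2-SVP in the gas phase, unless something else is named, and a barrier is counted from the minimum at the reactant end of the path. Further, the bond orders are of Wiberg's kind, in the IAO basis.

B: Where does the transition state lie?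

A: The transition state lies at 15% of the stretch of the path in which the bonds change. Judged by how far the bond changes have come, the transition state is early. Along the path the bonds change in one stage.

B: How high is the barrier?

A: The climb comes out as a 5.8 kcal/mol barrier in electronic energy above the minimum at the reactant end of the path at B3LYP-D3(BJ)/def2-SVP in the gas phase, with a 4.8 kcal/mol barrier in electronic energy above the minimum at the reactant end of the path at ωB97M-V/def2-TZVP//B3LYP-D3(BJ)/def2-SVP in the gas phase beside it.

B: How long is C7-N5 on the path beyond the transition state?

A: 25% into the stretch of the path in which the bonds change, the electronic energy at B3LYP-D3(BJ)/def2-SVP in the gas phase stands at 5.5 kcal/mol above the minimum at the reactant end of the path; C7-N5 is 2.34 Å long (bond order 0.25).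

B: At what point of the stretch is C7-N5 half changed?

A: C7-N5 is half changed at 56% of the stretch of the path in which the bonds change.

B: And C7-N5 at the close of the stretch?

A: 100% into the stretch of the path in which the bonds change, the electronic energy at B3LYP-D3(BJ)/def2-SVP in the gas phase stands at 31.0 kcal/mol below the minimum at the reactant end of the path; C7-N5 is 1.48 Å long (bond order 1.09). The point at 100% of that stretch is not the path's end: its energy stands 15.8 kcal/mol above the minimum at the product end of the path. The step has a reaction energy of -46.8 kcal/mol in electronic energy between the minima at the two ends of the path at B3LYP-D3(BJ)/def2-SVP in the gas phase. With the geometries unchanged, a better level, ωB97M-V/def2-TZVP, gives this step a reaction energy of -54.4 kcal/mol.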